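Notes to self on this cycloaddition, starting from the drawings. The diene is `Cl[C:6]([CH:3]=[CH2:2])=[CH2:8]`: a chlorine sits on C6, an inner carbon of the four-carbon chain, and the two ends C2 and C8 are plain methylene groups. The partner is `O=C/[CH:7]=[CH:5]/Cl`: its double bond C5-C7 carries a chlorine on C5 and the aldehyde group on C7. The product `O=C[C@@H:7]1[CH2:8][C:6](Cl)=[CH:3][CH2:2][C@H:5]1Cl` is a six-membered carbocycle.

Reading the labels across the arrow: C2-C5 forms and C8-C7 forms. C2-C3 drops to a single bond, C6-C8 drops to a single bond, C5-C7 drops to a single bond, and C3-C6 rises to a double bond. The chlorine-bearing C5 ends up bonded to C2, and the aldehyde-bearing C7 to C8, next to the chlorinated C6. At the saddle point the reacting atoms form a ring of six atoms, endo, with the diene s-cis. All geometries come from B3LYP-D3(BJ)/def2-SVP; every other level is a single point on them.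

Open questions for these notes. How high is the barrier? By how much does the number differ once the same structures are re-evaluated at each other level?

Convention before any energy: what follows is electronic energy at B3LYP-D3(BJ)/def2-SVP in the gas phase wherever nothing else is named, with each barrier counted from the separated molecules.

Shifts come before the barriers, staying with the geometry's own family of names and then going through the others by basis set. Set against B3LYP-D3(BJ)/def2-SVP, B3LYP-D3(BJ)/def2-TZVP//B3LYP-D3(BJ)/def2-SVP raises the barrier, counted from the separated molecules, by 4.5 kcal/mol, both in electronic energy in the gas phase. Next in the list, set against B3LYP-D3(BJ)/def2-SVP, ωB97X-D/def2-SVP//B3LYP-D3(BJ)/def2-SVP raises the barrier, counted from the separated molecules, by 4.5 kcal/mol, both in electronic energy in the gas phase. With the Pople-type basis, set against B3LYP-D3(BJ)/def2-SVP, ωB97X-D/6-311+G(d,p)//B3LYP-D3(BJ)/def2-SVP raises the barrier, counted from the separated molecules, by 6.5 kcal/mol, both in electronic energy in the gas phase. Then set against B3LYP-D3(BJ)/def2-SVP, ωB97X-D/def2-TZVP//B3LYP-D3(BJ)/def2-SVP raises the barrier, counted from the separated molecules, by 8.8 kcal/mol, both in electronic energy in the gas phase. For the remaining level, set against B3LYP-D3(BJ)/def2-SVP, ωB97M-V/def2-TZVP//B3LYP-D3(BJ)/def2-SVP raises the barrier, counted from the separated molecules, by 6.8 kcal/mol, both in electronic energy in the gas phase.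

Now the barriers themselves, for quick look-up: on the geometries optimised at B3LYP-D3(BJ)/def2-SVP, the saddle point's and those of the minima on both sides, the barrier in electronic energy above the separated molecules in the gas phase comes to 11.4 kcal/mol at B3LYP-D3(BJ)/def2-SVP, 15.9 kcal/mol at B3LYP-D3(BJ)/def2-TZVP, 18.2 kcal/mol at ωB97M-V/def2-TZVP, 17.9 kcal/mol at ωB97X-D/6-311+G(d,p), 15.9 kcal/mol at ωB97X-D/def2-SVP and 20.2 kcal/mol at ωB97X-D/def2-TZVP.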